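The trifluoromethyl member: `C=C/[C:3](C(F)(F)F)=[CH:4]\[CH:9]=[CH:8]/[CH3:6]>>C=C[C@@H:3](C(F)(F)F)/[CH:4]=[CH:9]\[CH:8]=[CH2:6]`. The ethyl member: `C=C/[C:3](CC)=[CH:4]\[CH:9]=[CH:8]/[CH3:6]>>C=C[C@@H:3](CC)/[CH:4]=[CH:9]\[CH:8]=[CH2:6]`. Each of the two reactions drawn here, read from left to right, is a [1,5]-sigmatropic hydrogen shift.

Same in both members: an open-chain conjugated triene. Its backbone runs from a vinyl group on C3 through C4, C9 and C8 to C6, the carbon of a terminal methyl group. The double bonds inside that stretch are C4-C3 and C8-C9, and H6 is one of the three hydrogens on C6. Both reactions make and break the same bonds to hydrogen: H6-C6 breaks and H6-C3 forms, which puts H6 at the other end of the five-carbon stretch. The double bonds change places along the chain: C6-C8 rises to a double bond, C9-C4 rises to a double bond, C8-C9 drops to a single bond, and C4-C3 drops to a single bond. The one group that differs stands directly on C3, the atom that gains the bond to H6: a trifluoromethyl group in the trifluoromethyl member, an ethyl group in the ethyl member. Each product is a conjugated diene ending in a methylene at C6. Its C3 carries the former H6, the vinyl group, the varied group and the dienyl chain: four different substituents, so C3 is a stereocentre.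

The numbers compared are electronic energies in the gas phase; one set of geometries, from B3LYP-D3(BJ)/def2-SVP, serves both levels; both members' barriers are counted from the reactant at its lowest located minimum; at 1.0 kcal/mol or less a gap counts as too close to call. The trifluoromethyl member comes to a barrier of 42.1 kcal/mol at M06-2X/def2-TZVP, the ethyl member to one of 44.3 kcal/mol, a gap of 2.2 kcal/mol with the trifluoromethyl member as the lower. At ωB97M-V/def2-TZVP the calculation gives 41.3 kcal/mol for the trifluoromethyl member and 43.6 kcal/mol for the ethyl member: the trifluoromethyl member has the lower barrier, by 2.3 kcal/mol. Set against M06-2X/def2-TZVP, ωB97M-V/def2-TZVP moves the trifluoromethyl member's barrier by -0.8 kcal/mol and the ethyl member's by -0.7 kcal/mol; the ethyl member's barrier less the trifluoromethyl member's makes a gap of +2.2 kcal/mol before the change and of +2.3 kcal/mol after, a move of 0.1 kcal/mol. Among 146 counted pairs that 105 reactions of the class form, 0.2 kcal/mol is the median size of a barrier's move and 0.1 kcal/mol that of a gap's; eight of ten gaps move by 0.4 kcal/mol or less; where the gap is called at M06-2X/def2-TZVP, in 58 pairs, the order holds at ωB97M-V/def2-TZVP in 53, turns in none and is too close to call in 5; the count takes in this pair too. When a further pair of the class is taken up, the gap at ωB97M-V/def2-TZVP is estimated as the gap at M06-2X/def2-TZVP, plus or minus 0.4 kcal/mol in eight cases of ten; the barriers themselves move at least twice as far: 0.2 kcal/mol in the median against 0.1 kcal/mol; what is counted is what the change of level does to a pair's gap, not the error of either level. For this pair the gap's move is 0.1 kcal/mol: within the 0.4 kcal/mol that covers eight cases of ten; the pair's order holds: the trifluoromethyl member has the lower barrier at M06-2X/def2-TZVP and at ωB97M-V/def2-TZVP.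

How often such an estimate holds was counted on some computed cases of the class; for further cases it may hold less often.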